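`CNC(=O)[C@H]1C[C@@:1]2(C)[N:3]=[N:9][C@@H:2]1[N:5]=[N:8]2`

A methyl group sits on C1 and a hydrogen on C2, the two bridgeheads of the bicycle in `CNC(=O)[C@H]1C[C@@:1]2(C)[N:3]=[N:9][C@@H:2]1[N:5]=[N:8]2>>CNC(=O)[C@H]1C[C:1](C)=[N:3][N:9]=[CH:2]1.[N:5]#[N:8]`. As drawn, from left to right, this step is a retro-Diels-Alder loss of dinitrogen from the bicyclic adduct of an azine and an alkene. Three bridges of two atoms each join C1 and C2: N3 and N9, double-bonded to each other; N8 and N5, likewise double-bonded; and a methylene carbon on C1 linked to a ring carbon on C2. That ring carbon bears the methylamide group through its carbonyl carbon, and each pair of bridges closes a six-membered ring. Two bonds break, C1-N8 and N5-C2, and both belong to the bridge that departs as `[N:5]#[N:8]`, in which N8-N5 rises to a triple bond. The new compound `CNC(=O)[C@@H]1[CH:2]=[N:9][N:3]=[C:1](C)C1` is a single six-membered ring: C1-N3 and C2-N9 each rise to a double bond, and N9-N3 drops to a single bond. C1 now bears the methyl group and the methylene carbon besides N3, and C2 bears its hydrogen and the amide-bearing carbon besides N9. Both barriers are electronic energies in the gas phase, counted from the reactant at its lowest located minimum, on geometries from B3LYP-D3(BJ)/def2-SVP. +0.3 kcal/mol: by so much this step's barrier moves from B3LYP/def2-SVP, 9.1 kcal/mol, to B3LYP-D3(BJ)/def2-SVP, 9.4 kcal/mol. The class's own record, 376 steps computed alike: a median move of +0.3 kcal/mol, eight of ten from +0.1 kcal/mol to +0.6 kcal/mol: this step lies inside that span. A small median move, +0.3 kcal/mol: the allowance is what to mind; for a next step of this class computed alike, add the class's median to its barrier at B3LYP/def2-SVP and allow 0.3 kcal/mol either way for the barrier at B3LYP-D3(BJ)/def2-SVP: it held in eight of ten or more of these steps. With nothing added this step's barriers at B3LYP/def2-SVP and at B3LYP-D3(BJ)/def2-SVP lie 0.3 kcal/mol apart; once the median is added the distance is 0.0 kcal/mol (the sum: 9.4 kcal/mol): within the allowance. The 376 steps counted include this step.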